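What could the forecaster see? It had the structures as drawn and the bonds that change: `COB(OC)[C@H]1C[C@H:5]2[CH:8]=[N:6][C@@H:4]1[N:2]=[N:9]2>>COB(OC)[C@H]1C[CH:5]=[CH:8][N:6]=[CH:4]1.[N:9]#[N:2]`. It had no energy and no length from the calculation.

As drawn, from left to right, this step is a retro-Diels-Alder loss of dinitrogen from the bridged adduct of an azine and an alkene or allene.

What does the drawing itself offer? The reactant is drawn as a six-membered ring spanned by a bridge of two nitrogen atoms. That bridge is N2 double-bonded to N9, and it joins C4 to C5. C4 carries N6 and N2, and it is also joined to the ring carbon that bears the boron group. C5 stands between C8 and the methylene carbon. C5-N9 and N2-C4 break, N9-N2 rises to a triple bond, and N2 and N9 leave as dinitrogen. In the remaining ring, C5-C8 rises to a double bond, C4-N6 rises to a double bond and N6-C8 drops to a single bond.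

The forecaster reasoned that the step should run strongly downhill because dinitrogen leaves, and it thought the barrier should be easy to cross. The forecaster expected the two breaking bonds to differ. It reasoned that the lone pair on N6 should weaken N2-C4. It expected C5-N9, beside the plain imine carbon C8, to stretch less. The forecaster concluded that the transition state should come early, since the products should lie so far down. It guessed one barrier and one distance for each breaking bond, with N2-C4 the longer of the two.

What has to be known now? Where the products lie, how high the saddle point stands, what the two bonds measure there, and how much of the bonding has changed by then. Unless something else is named, an energy here is an electronic energy at ωB97M-V/def2-TZVP on geometries from B3LYP-D3(BJ)/def2-SVP in the gas phase and a barrier is counted from the reactant at its lowest located minimum.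

Where do the products lie? The calculation puts the two sides at a -32.4 kcal/mol reaction energy at ωB97M-V/def2-TZVP//B3LYP-D3(BJ)/def2-SVP in the gas phase, in electronic energy, between the separate, relaxed molecules of the two sides.

Is there a genuine saddle point between them? The optimised structure has a single imaginary frequency of 518i cm-1, and the path has a single stage.

How high does it stand? On the geometries optimised at B3LYP-D3(BJ)/def2-SVP, the saddle point's and those of the minima on both sides, the barrier in electronic energy above the reactant at its lowest located minimum in the gas phase comes to 8.2 kcal/mol at B3LYP-D3(BJ)/def2-SVP, 10.7 kcal/mol at M06-2X/6-311+G(d,p), 12.2 kcal/mol at ωB97X-D/6-311+G(d,p), 13.2 kcal/mol at ωB97X-D/def2-SVP and 11.8 kcal/mol at ωB97M-V/def2-TZVP. The blind forecast of 19.0 kcal/mol for the barrier in electronic energy above the reactant at its lowest located minimum at ωB97M-V/def2-TZVP//B3LYP-D3(BJ)/def2-SVP in the gas phase proved 7.2 kcal/mol too high.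

Does the surrounding medium move that number? The barrier, counted from the reactant at its lowest located minimum, rises by 2.3 kcal/mol on the way from the gas phase into the SMD (solvation model based on density) continuum model of acetonitrile, at B3LYP-D3(BJ)/def2-SVP, in electronic energy. The barrier, counted from the reactant at its lowest located minimum, rises by 1.2 kcal/mol on the way from the gas phase into the SMD (solvation model based on density) continuum model of toluene, at B3LYP-D3(BJ)/def2-SVP, in electronic energy.

Next come the two bonds that break, one at a time. The optimised structures start from C5-N9 measuring 1.51 Å at the reactant end of the path and reach C5-N9 measuring 1.86 Å at the transition state. The forecast of 1.98 Å for C5-N9 proved 0.12 Å too long, which counts as a hit.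

For the second bond the path starts from N2-C4 measuring 1.50 Å at the reactant end of the path and reaches N2-C4 measuring 1.80 Å at the transition state. The forecast of 2.20 Å for N2-C4 proved 0.40 Å too long. N2-C4 at the transition state, 1.80 Å, is shorter than C5-N9, 1.86 Å. The guess that N2-C4 would be the longer of the two does not hold.

What does the motion across the saddle point do with these two bonds? C5-N9 makes up 54% of the stretching of the two breaking bonds in the imaginary mode, and N2-C4 makes up 46% of the stretching of the two breaking bonds in the imaginary mode.

A distance alone leaves open how much bonding remains. By bond order is meant the Wiberg bond order in the IAO basis, by charge the IAO charge, at B3LYP-D3(BJ)/def2-SVP. The two breaking bonds come out as C5-N9 with a bond order of 0.56 at the transition state and N2-C4 with a bond order of 0.58. Beside them stand C5-C8 with a bond order of 1.26, C4-N6 with a bond order of 1.27 and N9-N2 with a bond order of 2.34. Then comes N6-C8 with a bond order of 1.57.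

And the departing nitrogens? They start with -0.10 e on N9 at the reactant end of the path and -0.12 e on N2. They go on to -0.06 e on N9 at the transition state and -0.07 e on N2.

How do the two breaking bonds compare in progress? The calculation assigns a synchronicity of 0.96 at the transition state, and C5-N9 and N2-C4 are about equally far along at the transition state. C5-N9 has made 41% of its change in bond order at the transition state, and N2-C4 has made 38% of its change in bond order. On average the two breaking bonds stand at 39% of their change in bond order. The blind forecast that the transition state would be early holds: the transition state is early.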